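The propyl member: `CCC[NH2+:5][BH3-:6].C[C@H](F)[CH:1]=[O:4]>>CCC[NH:5][BH2:6].C[C@H](F)[CH2:1][OH:4]`

The cyclopropyl member: `C1CC1[NH2+:5][BH3-:6].C[C@@H](F)[CH:1]=[O:4]>>C1CC1[NH:5][BH2:6].C[C@@H](F)[CH2:1][OH:4]`

Taken from left to right as drawn, each of the two reactions is a transfer of two hydrogens from an amine borane to a carbonyl group.

The group on N5 is the one group changed: a propyl group in the propyl member, a cyclopropyl group in the cyclopropyl member. The propyl group is an open chain of three carbons, the cyclopropyl group a ring of three carbons. The carbon bearing the fluorine in the aldehyde is also drawn with opposite handedness in the two members. On the left-hand side of each reaction stand an amine borane and an aldehyde. In the amine borane, N5 carries the changed group and two hydrogens, one of them H5, and is bonded to B6, which carries three hydrogens, one of them H6; N5 is drawn with a positive formal charge and B6 with a negative one. In the aldehyde, C1 is doubly bonded to O4. On the right-hand side stand an uncharged boron-nitrogen compound, with one hydrogen on N5 and two on B6, and an alcohol. H5-O4 and H6-C1 are the new bonds; H5-N5 and B6-H6 are lost. C1-O4 drops to a single bond. On both sides the changed group is bonded directly to N5, an atom that loses H5, and B6 is its neighbour through N5; C1 and O4 lie in the other molecule.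

The four reaction energies are electronic energies, computed for the gas phase; right-hand side less left-hand side, taken between the separate, relaxed molecules of the two sides: that is either member's reaction energy; two reaction energies within 1.0 kcal/mol of each other are too close to call; otherwise the more negative one is named as the lower; reactants and products keep the structures optimised at B3LYP-D3(BJ)/def2-SVP, at whichever level their energy is computed.

The propyl member's reaction energy at B3LYP-D3(BJ)/def2-SVP amounts to -25.1 kcal/mol, the cyclopropyl member's to -25.7 kcal/mol: a difference of 0.6 kcal/mol, too close to call.

At B3LYP-D3(BJ)/def2-TZVP, -24.6 kcal/mol is computed as the reaction energy of the propyl member, -25.8 kcal/mol as that of the cyclopropyl member: a difference of 1.2 kcal/mol, and the cyclopropyl member lies lower.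

The cyclopropyl member's reaction energy less the propyl member's equals the energy of an exchange on paper, in which the cyclopropyl member's reaction runs forwards and the propyl member's backwards.

The propyl member's reaction energy shifts by +0.5 kcal/mol between B3LYP-D3(BJ)/def2-SVP and B3LYP-D3(BJ)/def2-TZVP; the cyclopropyl member's shifts by -0.1 kcal/mol; the difference reads -0.6 kcal/mol at B3LYP-D3(BJ)/def2-SVP and -1.2 kcal/mol at B3LYP-D3(BJ)/def2-TZVP and so changes by 0.6 kcal/mol.

For 271 counted pairs from 249 reactions of the class, 0.4 kcal/mol is the median size of a difference's change, 0.5 kcal/mol that of a reaction energy's shift; in eight pairs out of ten the change is 1.0 kcal/mol or less; of 198 pairs with a lower member at B3LYP-D3(BJ)/def2-SVP, that member is still the lower at B3LYP-D3(BJ)/def2-TZVP in 187, the other one in none, and the call is too close in 11; the pairs counted for the class include this pair.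

For one more pair from the class, the difference at B3LYP-D3(BJ)/def2-SVP is kept as the estimate at B3LYP-D3(BJ)/def2-TZVP, with 1.0 kcal/mol either way covering eight cases out of ten; the lower member stays the lower in 187 of 198 pairs that can be ranked; one reaction energy alone shifts by 0.5 kcal/mol in the median, more than the 0.4 kcal/mol of a difference but short of double; the accuracy of either level is not what these counts test.

This pair: a change of 0.6 kcal/mol in the difference, within the 1.0 kcal/mol that covers eight pairs in ten; and a ranking is possible at B3LYP-D3(BJ)/def2-TZVP (the cyclopropyl member lower) but not at B3LYP-D3(BJ)/def2-SVP.

How often such an estimate holds was counted on some computed cases of the class; for further cases it may hold less often.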